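The case is best read from the groups on the reacting atoms. In the dipole `CC(=O)/[CH:6]=[N+:5](\C)[CH2-:4]`, C6 carries an acetyl group and one hydrogen, the middle atom N5 carries a methyl group and the formal positive charge, and C4 is a methylene end with the formal negative charge. In the alkene `C/[CH:7]=[CH:8]\CO`, a methyl group stands on C7 and a hydroxymethyl group on C8, and each of these two carbons keeps one hydrogen. The drawn product is `CC(=O)[C@@H:6]1[N:5](C)[CH2:4][C@@H:7](C)[C@H:8]1CO`. The step drawn here, read from left to right, is a 1,3-dipolar cycloaddition of an azomethine ylide to an alkene.

Two bonds form in this drawing. C6-C8 forms, C4-C7 forms, and C8-C7 and C6-N5 each drop to a single bond. The drawn product holds a five-membered ring with one nitrogen atom, and its formal charges are gone. The alkene is unsymmetrical, and the drawing joins C7 to C4 and C8 to C6. The methyl group therefore ends on the ring carbon next to the methylene carbon C4, and the hydroxymethyl group on the ring carbon next to C6, which keeps the acetyl group. N5 keeps its methyl group.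

These drawings fix which atoms are joined; they leave the energy profile open, and the calculation supplies it. The transition state of the calculation is exo, with the acetyl carbonyl group s-cis to the reacting C6-N5 double bond. What follows is electronic energy at B3LYP-D3(BJ)/def2-SVP in the gas phase, with each barrier counted from the complex of the two partners, wherever nothing else is named. The charges are IAO charges and the bond orders are of Wiberg's kind, in the IAO basis.

The atoms to watch along the path are the pairs C6 and C8, and C4 and C7. The point at 2% of the stretch of the path in which the bonds change has an electronic energy at B3LYP-D3(BJ)/def2-SVP in the gas phase of 3.2 kcal/mol above the complex of the two partners, with 2.92 Å for C6-C8 (bond order 0.05), 2.81 Å for C4-C7 (0.06).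

Where does the transition state lie? The transition state lies at 40% of the stretch of the path in which the bonds change.

How far have the forming bonds come at that saddle point? The two forming bonds have made 29% of their change in bond order at the transition state, on average: by that measure (under 40% early, over 60% late) it is early; where it lies on the way, in per cent of the stretch, is another measure.

How high is the saddle point? The climb comes out as a barrier of 8.0 kcal/mol above the complex of the two partners, in electronic energy at B3LYP-D3(BJ)/def2-SVP in the gas phase. Beside it stands a barrier of 9.9 kcal/mol above the complex of the two partners, in electronic energy at ωB97M-V/def2-TZVP//B3LYP-D3(BJ)/def2-SVP in the gas phase. The path runs in one stage.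

Attention returns to the same two pairs of atoms, C6 and C8, and C4 and C7. The point at 50% of the stretch of the path in which the bonds change has an electronic energy at B3LYP-D3(BJ)/def2-SVP in the gas phase of 6.4 kcal/mol above the complex of the two partners, with 2.43 Å for C6-C8 (bond order 0.36), 2.07 Å for C4-C7 (0.52). The point at 50% of that stretch is not the path's end: its energy stands 50.1 kcal/mol above the minimum at the product end of the path. The calculation gives a reaction energy that comes to -43.7 kcal/mol between the minima at the two ends of the path, in electronic energy at B3LYP-D3(BJ)/def2-SVP in the gas phase. For steps of this kind the more reliable ωB97M-V/def2-TZVP puts the reaction energy about 9 kcal/mol lower than B3LYP-D3(BJ)/def2-SVP does, which would make it about -53 kcal/mol for this step.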